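What has to happen to the bonds in `CC[C@@H:8]([CH2:9]C1CC1)[N+:6](C)(C)[O-:2]>>CC/[CH:8]=[CH:9]\C1CC1.C[N:6](C)[OH:2]`?

H9-O2 has to form, and H9-C9 and C8-N6 have to break. The step drawn here, read from left to right, is a Cope elimination. The reactant on the left is an amine oxide: N6 bears a formal plus charge, two methyl groups and C8, and O2, bonded to N6 alone, bears a formal minus charge. C8 is a stereocentre, and beyond N6 it carries an ethyl group, one hydrogen and C9. C9 carries H9, one further hydrogen and a cyclopropyl group. H9 passes from C9 to O2, and N6 leaves C8, taking O2 with it. C9-C8 rises to a double bond, and each of its two carbons then holds one hydrogen. The ethyl group on C8 and the cyclopropyl group on C9 stand cis across that double bond, as drawn. The second product is an uncharged hydroxylamine, with the former H9 on O2.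

The geometries are those optimised in the gas phase, and a solvent model enters by single-point energies on them; the zero of every barrier is the reactant at its lowest located minimum; one level serves throughout, B3LYP-D3(BJ)/def2-SVP, and the energies are electronic. For this step a barrier of 17.2 kcal/mol in the gas phase stands beside one of 19.6 kcal/mol in a conductor-like polarizable continuum model of toluene: a change of +2.4 kcal/mol. With 86 steps of this class counted, this change of medium moves the barrier by +2.4 kcal/mol in the median; +1.5 kcal/mol to +3.0 kcal/mol covers eight of ten steps; this step is not one of the counted; it lies within that span. When a further step of the class is taken up, to get the barrier in the conductor-like model of toluene, add 2.4 kcal/mol to the one in the gas phase; the margin that goes with the estimate is 0.9 kcal/mol, the span's greatest distance from the median; that margin is on the change of medium alone. For the step at hand, 17.2 kcal/mol plus 2.4 kcal/mol gives 19.6 kcal/mol, the very value computed in the conductor-like model of toluene, to the tenth; without the 2.4 kcal/mol of the rule the gap is 2.4 kcal/mol. This step's gas-phase barrier is better taken from ωB97M-V/def2-TZVP, which on the same geometries gives 26.0 kcal/mol.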